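`CC(C)(C)[CH:8]=[C:7]=O.BrC=[C:1]=[O:3]`

A tert-butyl group and one hydrogen sit on C8, the substituted end of the ketene `CC(C)(C)[CH:8]=[C:7]=O`, and a bromine atom and one hydrogen sit on the carbon next to C1 in the ketene `BrC=[C:1]=[O:3]`; the product is `CC(C)(C)[C@H:8]1[C:7](=O)[O:3]/[C:1]1=C/Br`. As drawn, from left to right, this step is a [2+2] cycloaddition of two ketenes to a 4-alkylidene beta-lactone (the diketene type). In the tert-butyl ketene, C8 is doubly bonded to C7, the central carbon, which also carries a doubly bonded oxygen. In the bromoketene, the central carbon C1 is doubly bonded to O3 and to the bromine-bearing carbon. The product is a lactone with a ring of four atoms. C8-C1 forms, a new carbon-carbon bond between the substituted end of the tert-butyl ketene and the central carbon of the bromoketene. C7-O3 forms, a new carbon-oxygen bond between the central carbon of the tert-butyl ketene and the oxygen of the bromoketene. C8-C7 drops to a single bond, and C1-O3 drops to a single bond. In the product, C7 is the lactone carbonyl carbon. C1 bears an exocyclic double bond, drawn with the bromine trans to O3. C8 is a stereocentre, drawn with one configuration. The comparison is of electronic energies in the gas phase; only the level of the energy changes: the geometries are those of B3LYP-D3(BJ)/def2-SVP; reaction energies are differences between the separate, relaxed molecules of the two sides. From B3LYP-D3(BJ)/def2-SVP to B3LYP-D3(BJ)/def2-TZVP this step's reaction energy goes from -35.0 kcal/mol to -28.1 kcal/mol: the reaction energy shifts by +6.9 kcal/mol. Over 134 counted steps of this class, shifts run from +5.9 kcal/mol to +7.2 kcal/mol in eight cases of ten, with a median of +6.4 kcal/mol; this step is not among those counted; it lies inside that span. For a further step of this class, the class's rule gives its reaction energy at B3LYP-D3(BJ)/def2-TZVP as the one at B3LYP-D3(BJ)/def2-SVP plus 6.4 kcal/mol, usually to within 0.8 kcal/mol, as far as that span reaches from the median; what the margin covers is the shift's spread among the counted steps, not the error of either level. On this step: -35.0 kcal/mol plus 6.4 kcal/mol gives -28.6 kcal/mol; at B3LYP-D3(BJ)/def2-TZVP the calculation gives -28.1 kcal/mol; 0.5 kcal/mol apart, inside the margin.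

How often such an estimate holds was counted on some computed cases of the class; for further cases it may hold less often.

This step's reaction energy is better taken from ωB97M-V/def2-TZVP, which on the same geometries gives -34.9 kcal/mol.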